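Which bonds between the labelled atoms have to be made and broken in `O=c1o[cH:8][cH:3][cH:4][c:1]1Cl.CC(C)(C)[C:6]#[CH:5]>>CC(C)(C)[C:6]1=[CH:5][C@@:1]2(Cl)C(=O)O[C@@H:8]1[CH:3]=[CH:4]2`, and what barrier does this step carry? The step drawn here, read from left to right, is a Diels-Alder reaction of a 2-pyrone with an alkyne.

Two bonds have to be made: C1-C5 forms, and C8-C6 forms. No bond breaks in this step; four bonds change their order. C4-C3 rises to a double bond. C1-C4 drops to a single bond, and C3-C8 drops to a single bond. The triple bond C5-C6 drops to a double bond.

The pyrone is a six-membered ring of five carbon atoms and one oxygen atom. Read round from the ring oxygen, the ring runs through C8, C3, C4 and C1 to the carbonyl carbon, which closes back onto that oxygen. C8, C3 and C4 each bear one hydrogen. C8 is bonded to the ring oxygen, and C1 bears the chlorine and is bonded to the carbonyl carbon. The two atoms that take up new bonds, C1 and C8, are therefore the ring atoms on either side of the ester unit.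

The alkyne is terminal: C5 bears a hydrogen, and C6 bears a tert-butyl group. As drawn, the chlorine-bearing C1 pairs with the hydrogen-bearing C5, and C8 pairs with C6, the atom that carries the tert-butyl group.

New in the product is a six-membered carbocycle of C1, C5, C6, C8, C3 and C4, bridged between C1 and C8 by the carbonyl carbon and the ring oxygen. C1 now bears the chlorine, the carbonyl carbon, C4 and C5; C8 bears its hydrogen, the ring oxygen, C3 and C6.

Counted from the separated molecules: electronic energies, gas phase, geometries from B3LYP-D3(BJ)/def2-SVP throughout.

From M06-2X/def2-TZVP to ωB97M-V/def2-TZVP this step's barrier goes from 23.0 kcal/mol to 22.3 kcal/mol: by -0.7 kcal/mol.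

The class's own record, 30 steps computed alike: a median move of -0.6 kcal/mol, eight of ten from -1.0 kcal/mol to -0.2 kcal/mol: this step lies inside that span.

Add the class's median to a barrier at M06-2X/def2-TZVP: in eight of ten or more of these steps the sum lay within 0.4 kcal/mol of the barrier at ωB97M-V/def2-TZVP; on a next step of the class allow for as much.

For this step the sum is 22.4 kcal/mol and the barrier at ωB97M-V/def2-TZVP 22.3 kcal/mol: 0.1 kcal/mol apart, within the allowance; with nothing added the two barriers lie 0.7 kcal/mol apart; this step is itself among the 30 steps counted.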